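What lay open to the forecaster was the drawn reaction, the bonds that change, the level and the medium; no number from the calculation lay open to it. The reaction as drawn is `CC[C@@:9]1(c2ccc([N+](=O)[O-])cc2)[CH2:1][C:3](=O)[O:8]1>>CC[C:9](c1ccc([N+](=O)[O-])cc1)=[CH2:1].O=[C:3]=[O:8]`. As drawn, from left to right, this step is a loss of carbon dioxide from a beta-lactone ([2+2] cycloreversion to an alkene). The reactant holds a four-membered ring. C1 is the ring methylene and is joined to the carbonyl carbon C3. O8 links C3 to C9, and C9 bears an ethyl group and a para-nitrophenyl group. C1-C3 and C9-O8 break, while C1-C9 and O8-C3 each rise to a double bond.

The forecaster reasoned that cleaving C9-O8 would place positive character on C9. It thought the aryl ring could stabilize that character by conjugation. It judged that the nitro group would make the ring a poor cation stabilizer. The ethyl group was thought to assist. C1-C3 was expected to have less to gain from heterolysis and to lag behind. From the structures one would expect C9-O8 to be quite long at the transition state, and C1-C3 should be stretched less. The forecaster weighed the stable product against the stretch of both bonds and judged the transition state central. The forecaster reasoned that the nitro group should raise the barrier relative to a neutral aryl. It thought the quaternary substitution should still help.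

The calculation can now be taken in order, beginning with the intact ring. The optimised reactant has C1-C3 at 1.52 Å at the reactant end of the path. The path then brings C1-C3 at 1.72 Å at the transition state. The forecast of 1.90 Å for C1-C3 is 0.18 Å longer than the calculated value. Turn now to the other ring bond, C9-O8. The ring begins with C9-O8 at 1.49 Å at the reactant end of the path and then shows C9-O8 at 2.26 Å at the transition state. The forecast of 2.10 Å for C9-O8 is 0.16 Å shorter than the calculated value.

Distances alone leave open how far the bonding itself has changed. By bond order is meant the Wiberg bond order in the IAO basis, by charge the IAO charge, at B3LYP-D3(BJ)/def2-SVP. The optimised saddle point carries a C1-C3 bond order of 0.64 at the transition state and a C9-O8 bond order of 0.14. The remaining two ring bonds appear there with a C1-C9 bond order of 1.19 and an O8-C3 bond order of 1.49. C1-C3 has made 32% of its change in bond order, and C9-O8 has made 83% of its change in bond order. On average the two breaking bonds stand at 58% of their change in bond order. The blind forecast that the transition state would be central holds: the transition state is central.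

The sequence of events along the path is a separate matter. Along the path C9-O8 changes before C1-C3, and the path has a single stage. The same saddle point has a synchronicity of 0.56 at the transition state. At O8, the atom leaving C9, the calculation places a charge of -0.37 e on O8 at the reactant end of the path and a charge of -0.54 e on O8 at the transition state.

Energies remain to be considered. The level is ωB97M-V/def2-TZVP//B3LYP-D3(BJ)/def2-SVP in the gas phase and the energies are given in free energy (harmonic, 1 atm), unless something else is named; a barrier is counted from the minimum at the reactant end of the path. For the step as a whole, the calculation gives a reaction energy of -19.6 kcal/mol in free energy (harmonic, 1 atm) between the minima at the two ends of the path at ωB97M-V/def2-TZVP//B3LYP-D3(BJ)/def2-SVP in the gas phase. Passage through the saddle point requires a barrier in free energy (harmonic, 1 atm) above the minimum at the reactant end of the path at ωB97M-V/def2-TZVP//B3LYP-D3(BJ)/def2-SVP in the gas phase that comes to 34.2 kcal/mol. The blind forecast of 38.0 kcal/mol for the barrier in free energy (harmonic, 1 atm) above the minimum at the reactant end of the path at ωB97M-V/def2-TZVP//B3LYP-D3(BJ)/def2-SVP in the gas phase lies 3.8 kcal/mol over the calculated value.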